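`CC(=O)[N:6]=[S@:5](c1ccccc1)[CH2:7][C:8](C(F)F)=[CH2:4]`

The bonds C4-N6 and C7-S5: which of them has to be made and which broken in `CC(=O)[N:6]=[S@:5](c1ccccc1)[CH2:7][C:8](C(F)F)=[CH2:4]>>CC(=O)[N:6]([CH2:4][C:8](C(F)F)=[CH2:7])[S:5]c1ccccc1`?

The step drawn here, read from left to right, is a [2,3] rearrangement of an allyl sulfilimine to an N-allyl sulfenamide.

Let us begin with the molecule on the left, the allyl sulfilimine. Its sulfur, S5, has three partners: a phenyl ring, the methylene carbon C7, and N6, which it holds through a double bond. S5 is also drawn with a defined configuration. N6 has one further partner, an acetyl group, attached through its carbonyl carbon. C7 is joined to C8, which bears no hydrogen. C8 carries a difluoromethyl group and a double bond to C4, a methylene end. Both C4 and C7 carry two hydrogens. On this side, C4 and N6 share no bond, even though these are the two atoms that the step has to join.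

Now look at the molecule on the right, the N-allyl sulfenamide. C4-N6 is the new bond, and C7-S5 is lost. N6 has three partners here: the acetyl group, S5 and C4, all through single bonds. S5 has two partners, N6 and the phenyl ring, and the double bond between sulfur and nitrogen on the left is drawn as a single bond on this side. The sulfur carries no configuration mark here. C4 is a methylene carbon standing between N6 and C8. C4-C8 drops to a single bond, and C8-C7 rises to a double bond, which makes C7 the methylene end of the product.

The comparison is of electronic energies in the gas phase; a reaction energy is the difference between the reactant and the product, each at its lowest located minimum; the geometries come from B3LYP-D3(BJ)/def2-SVP and stay the same at both levels.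

This step's reaction energy reads -31.5 kcal/mol at B3LYP-D3(BJ)/def2-SVP and -22.4 kcal/mol at B3LYP-D3(BJ)/def2-TZVP: the reaction energy shifts by +9.1 kcal/mol.

Over 70 counted steps of this class, the median shift is +8.7 kcal/mol, with eight of ten between +7.9 kcal/mol and +9.6 kcal/mol; this step is among those counted and lies inside that span.

Given a further step of the class, its reaction energy at B3LYP-D3(BJ)/def2-SVP plus 8.7 kcal/mol stands for the one at B3LYP-D3(BJ)/def2-TZVP, with a margin of 0.9 kcal/mol (how far that span reaches from its median); such a margin covers the move from one level to the other and says nothing of the error left at the second.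

For this step the rule yields -31.5 kcal/mol plus 8.7 kcal/mol, that is -22.8 kcal/mol, against -22.4 kcal/mol at B3LYP-D3(BJ)/def2-TZVP, 0.4 kcal/mol away, inside the margin; if the 8.7 kcal/mol is left out, the gap comes to 9.1 kcal/mol.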